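`C[N@@H+:8](c1ccc(Cl)cc1)[BH3-:5].O=[C:9]=[O:3]`

N8 carries a methyl group, a para-chlorophenyl ring and the hydrogen H8, and it bears a positive formal charge. Boron B5, bonded to N8, carries three hydrogens, among them H5, and it bears a negative formal charge. The partner is carbon dioxide, with C9 between O3 and a second oxygen. The reaction runs `C[N@@H+:8](c1ccc(Cl)cc1)[BH3-:5].O=[C:9]=[O:3]>>C[N:8](c1ccc(Cl)cc1)[BH2:5].O=[CH:9][OH:3]`. As drawn, from left to right, this step is a transfer of two hydrogens from an amine borane to carbon dioxide.

Which bonds must change? H8 moves from N8 to O3, and H5 moves from B5 to C9. Two bonds form and two break, and C9-O3 drops to a single bond.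

What might the structures promise? The forecaster pictured H8 and H5 moving at once. It reasoned that the move of H5 would be the harder one, because a boron-hydrogen bond should be strong for a hydride donor and C9 should be only a weak electrophile. It expected carbon dioxide to pay a further cost for bending. The forecaster reasoned that losing the boron-hydrogen and nitrogen-hydrogen bonds would be repaid by the new carbon-hydrogen and oxygen-hydrogen bonds and a boron-nitrogen pi bond. It expected the chlorine-bearing ring to give the boron-nitrogen product less stabilization, so the step should end below its start, but that inference is mistaken, since less stabilization would by itself raise the product's energy.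

How high is the saddle point? What follows is electronic energy at ωB97M-V/def2-TZVP on geometries from B3LYP-D3(BJ)/def2-SVP in the gas phase, with each barrier counted from the separated molecules, wherever nothing else is named. The calculation finds a 23.1 kcal/mol barrier at ωB97M-V/def2-TZVP//B3LYP-D3(BJ)/def2-SVP in the gas phase, in electronic energy, above the separated molecules. On the barrier, the blind forecast of 23.0 kcal/mol for the barrier in electronic energy above the separated molecules at ωB97M-V/def2-TZVP//B3LYP-D3(BJ)/def2-SVP in the gas phase turned out 0.1 kcal/mol too low, which counts as a hit.

What happens when the kind of energy changes? Zero-point energy comes next, with a 21.2 kcal/mol barrier at ωB97M-V/def2-TZVP//B3LYP-D3(BJ)/def2-SVP in the gas phase, in electronic energy with zero-point energy, above the separated molecules. Enthalpy gives a 20.6 kcal/mol barrier at ωB97M-V/def2-TZVP//B3LYP-D3(BJ)/def2-SVP in the gas phase, in enthalpy, above the separated molecules.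

The free energy of activation is the free energy of the saddle point minus that of the separated molecules in their standard state. The harmonic treatment yields a 31.2 kcal/mol barrier at ωB97M-V/def2-TZVP//B3LYP-D3(BJ)/def2-SVP in the gas phase, in free energy (harmonic, 1 atm), above the separated molecules. Low modes after Grimme give a 31.8 kcal/mol barrier at ωB97M-V/def2-TZVP//B3LYP-D3(BJ)/def2-SVP in the gas phase, in free energy (low modes after Grimme, 1 atm), above the separated molecules. The other standard state brings a 29.3 kcal/mol barrier at ωB97M-V/def2-TZVP//B3LYP-D3(BJ)/def2-SVP in the gas phase, in free energy (harmonic, 1 M), above the separated molecules. With low modes after Grimme, that standard state brings a 29.9 kcal/mol barrier at ωB97M-V/def2-TZVP//B3LYP-D3(BJ)/def2-SVP in the gas phase, in free energy (low modes after Grimme, 1 M), above the separated molecules.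

What does the level of theory do? One set of structures, the saddle point and the minima on both sides as optimised at B3LYP-D3(BJ)/def2-SVP, gives a barrier in electronic energy above the separated molecules in the gas phase of 15.3 kcal/mol at B3LYP-D3(BJ)/def2-SVP, 17.9 kcal/mol at B3LYP-D3(BJ)/6-31G(d), 13.7 kcal/mol at PBE0-D3(BJ)/def2-SVP, 23.4 kcal/mol at ωB97X-D/def2-TZVP and 23.1 kcal/mol at ωB97M-V/def2-TZVP. Taking the shifts one at a time, with B3LYP-D3(BJ)/def2-SVP as the reference, B3LYP-D3(BJ)/6-31G(d)//B3LYP-D3(BJ)/def2-SVP gives a barrier, counted from the separated molecules, that is 2.6 kcal/mol higher, in electronic energy in the gas phase. Next, with B3LYP-D3(BJ)/def2-SVP as the reference, PBE0-D3(BJ)/def2-SVP//B3LYP-D3(BJ)/def2-SVP gives a barrier, counted from the separated molecules, that is 1.6 kcal/mol lower, in electronic energy in the gas phase. Then, with B3LYP-D3(BJ)/def2-SVP as the reference, ωB97X-D/def2-TZVP//B3LYP-D3(BJ)/def2-SVP gives a barrier, counted from the separated molecules, that is 8.1 kcal/mol higher, in electronic energy in the gas phase.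

What does a continuum solvent do to the barrier? Going from the gas phase to a conductor-like polarizable continuum model of acetonitrile at B3LYP-D3(BJ)/def2-SVP, in electronic energy, raises the barrier, counted from the separated molecules, by 4.2 kcal/mol, and going from the gas phase to the SMD (solvation model based on density) continuum model of acetonitrile at B3LYP-D3(BJ)/def2-SVP, in electronic energy, raises the barrier, counted from the separated molecules, by 4.9 kcal/mol. For the other solvent, going from the gas phase to a conductor-like polarizable continuum model of toluene at B3LYP-D3(BJ)/def2-SVP, in electronic energy, raises the barrier, counted from the separated molecules, by 2.4 kcal/mol, and going from the gas phase to the SMD (solvation model based on density) continuum model of toluene at B3LYP-D3(BJ)/def2-SVP, in electronic energy, raises the barrier, counted from the separated molecules, by 1.8 kcal/mol.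

Where does the step lead? The step has a -1.7 kcal/mol reaction energy at ωB97M-V/def2-TZVP//B3LYP-D3(BJ)/def2-SVP in the gas phase, in electronic energy, between the separate, relaxed molecules of the two sides. The blind forecast of -4.0 kcal/mol for the reaction energy in electronic energy between the separate, relaxed molecules of the two sides at ωB97M-V/def2-TZVP//B3LYP-D3(BJ)/def2-SVP in the gas phase turned out 2.3 kcal/mol too low. The path then shows a 2.9 kcal/mol reaction energy at ωB97M-V/def2-TZVP//B3LYP-D3(BJ)/def2-SVP in the gas phase, in electronic energy, between the minima at the two ends of the path. The same path shows a 2.1 kcal/mol reaction energy at B3LYP-D3(BJ)/def2-SVP in the gas phase, in electronic energy, between the minima at the two ends of the path.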